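What happens when this open chain closes up into two rings, and how high is the climb on the way?

Good question, so let us start with the drawing: `CO/[CH:6]=[CH:4]/[CH:8]=[CH:7]/COC[CH:2]=[CH2:5]>>CO[C@@H:6]1[CH2:5][C@@H:2]2COC[C@@H:7]2[CH:8]=[CH:4]1`. On the left, C6 carries a methoxy group and is double-bonded to C4. C4 is joined to C8, and C8 is double-bonded to C7. C7 carries a chain of a methylene group, an oxygen and a second methylene group, and that chain ends at C2. C2 is double-bonded to the terminal carbon C5, which carries no further group. The molecule on the right has a six-membered ring fused to a five-membered ring that holds the oxygen.

Two bonds form, C7-C2 and C6-C5. C8-C4 rises to a double bond, while C7-C8, C4-C6 and C2-C5 each drop to a single bond.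

As drawn, from left to right, this step is an intramolecular Diels-Alder reaction.

What might one expect from the structures alone? The forecaster mistakenly thought that the methoxy group would raise electron density at C6 relative to C7 (such a donor in fact enriches the far end of the diene, C7), and from that premise reasoned that C6-C5 should change before C7-C2. It reasoned that C7 would close onto C2 afterwards. The forecaster expected a single stage with no intermediate. The forecaster thought that the vinyl group of C2 and C5 would lack any activation and that the tether would reduce the barrier. The forecaster judged that the transition state would be central.

Now to the path: unless the sentence names something else, read every energy as electronic energy at B3LYP-D3(BJ)/def2-SVP in the gas phase and every barrier as measured from the minimum at the reactant end of the path. For the bonds, by bond order is meant the Wiberg bond order in the IAO basis.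

Watch C7-C2 and C6-C5 on the way up: the point at 27% of the stretch of the path in which the bonds change has an electronic energy at B3LYP-D3(BJ)/def2-SVP in the gas phase of 14.3 kcal/mol above the minimum at the reactant end of the path, with 2.41 Å for C7-C2 (bond order 0.15), 2.43 Å for C6-C5 (0.15).

Where does the transition state lie? The transition state is reached at 47% of the stretch of the path in which the bonds change. The blind forecast that the transition state would be central does not hold: early or late is judged here by the bond orders: on average the two forming bonds have come 37% of their way at the transition state (early under 40%, late over 60%), which makes it early; the place on the way, in per cent of the stretch, is a second measure.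

How high is the climb? The calculation gives a barrier of 23.0 kcal/mol in electronic energy above the minimum at the reactant end of the path at ωB97M-V/def2-TZVP//B3LYP-D3(BJ)/def2-SVP in the gas phase. Beside it stands a barrier of 18.6 kcal/mol in electronic energy above the minimum at the reactant end of the path at B3LYP-D3(BJ)/def2-SVP in the gas phase. The blind forecast of 26.0 kcal/mol for the barrier in electronic energy above the minimum at the reactant end of the path at B3LYP-D3(BJ)/def2-SVP in the gas phase proved 7.4 kcal/mol too high.

Do the two new bonds change together or one after the other? The blind forecast that C6-C5 would change before C7-C2 along the path does not hold: along the path C7-C2 and C6-C5 change together. At the saddle point, C7-C2 and C6-C5 are about equally far along at the transition state. C7-C2 has made half of its change by 54% of the stretch of the path in which the bonds change, and C6-C5 has made half of its change by 55% of that stretch.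

As for the profile, the blind forecast that the path would run in one stage holds: the path has a single stage.

Now turn to C7-C2 and C6-C5 once more, at the close of the stretch: the point at 99% of the stretch of the path in which the bonds change has an electronic energy at B3LYP-D3(BJ)/def2-SVP in the gas phase of 19.1 kcal/mol below the minimum at the reactant end of the path, with 1.64 Å for C7-C2 (bond order 0.93), 1.66 Å for C6-C5 (0.93). At 99% of that stretch the path is not yet at its end: the energy there lies 13.9 kcal/mol above the minimum at the product end of the path. The whole step comes to a -33.0 kcal/mol reaction energy in electronic energy between the minima at the two ends of the path at B3LYP-D3(BJ)/def2-SVP in the gas phase.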